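`O=[C:6]([N:1]=[N+:8]=[N-:9])[CH2:4]Cl`

Three bonds are made or broken in this step: C4-N1 forms, C4-C6 breaks and N1-N8 breaks. In `O=[C:6]([N:1]=[N+:8]=[N-:9])[CH2:4]Cl` the carbon bearing chlorine, C4, is bonded to the carbonyl carbon C6, and N1 is bonded to C6 and to N8. The chlorine-bearing carbon therefore has to pass from C6 to N1. C6-N1 rises to a double bond. N8 and N9 leave as `N#N`, and `O=C=NCCl` remains.

The saddle point of this step and the minima on both sides were optimised at B3LYP-D3(BJ)/def2-SVP in the gas phase. Every other level here is a single point on those structures. That leaves three questions. How high is the barrier at the geometry's own level? What do the single points give? How far does each one differ from the geometry's own number?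

Start with the geometry's own level. Barriers are counted from the reactant at its lowest located minimum; unless something else is named they are given in electronic energy, in the gas phase, at B3LYP-D3(BJ)/def2-SVP. The calculation gives a barrier of 36.7 kcal/mol in electronic energy above the reactant at its lowest located minimum at B3LYP-D3(BJ)/def2-SVP in the gas phase.

Now the single points, one functional after another and one basis set after another. The first of them returns a barrier of 31.0 kcal/mol in electronic energy above the reactant at its lowest located minimum at B3LYP-D3(BJ)/def2-TZVP//B3LYP-D3(BJ)/def2-SVP in the gas phase. A second functional enters next, with three basis sets in turn, and it opens with a barrier of 33.5 kcal/mol in electronic energy above the reactant at its lowest located minimum at M06-2X/6-31G(d)//B3LYP-D3(BJ)/def2-SVP in the gas phase. Its second basis set brings a barrier of 30.9 kcal/mol in electronic energy above the reactant at its lowest located minimum at M06-2X/6-311+G(d,p)//B3LYP-D3(BJ)/def2-SVP in the gas phase. Its third brings a barrier of 32.2 kcal/mol in electronic energy above the reactant at its lowest located minimum at M06-2X/def2-TZVP//B3LYP-D3(BJ)/def2-SVP in the gas phase. A third functional closes the series with a barrier of 32.6 kcal/mol in electronic energy above the reactant at its lowest located minimum at ωB97X-D/6-311+G(d,p)//B3LYP-D3(BJ)/def2-SVP in the gas phase.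

What about the two ends of the step? The geometry's own level has a reaction energy of -46.7 kcal/mol in electronic energy between the separate, relaxed molecules of the two sides at B3LYP-D3(BJ)/def2-SVP in the gas phase. The first single point has a reaction energy of -51.1 kcal/mol in electronic energy between the separate, relaxed molecules of the two sides at B3LYP-D3(BJ)/def2-TZVP//B3LYP-D3(BJ)/def2-SVP in the gas phase. The second functional has a reaction energy of -51.7 kcal/mol in electronic energy between the separate, relaxed molecules of the two sides at M06-2X/6-31G(d)//B3LYP-D3(BJ)/def2-SVP in the gas phase. With its next basis set comes a reaction energy of -55.7 kcal/mol in electronic energy between the separate, relaxed molecules of the two sides at M06-2X/6-311+G(d,p)//B3LYP-D3(BJ)/def2-SVP in the gas phase. With its third comes a reaction energy of -54.9 kcal/mol in electronic energy between the separate, relaxed molecules of the two sides at M06-2X/def2-TZVP//B3LYP-D3(BJ)/def2-SVP in the gas phase. The series ends with a reaction energy of -53.2 kcal/mol in electronic energy between the separate, relaxed molecules of the two sides at ωB97X-D/6-311+G(d,p)//B3LYP-D3(BJ)/def2-SVP in the gas phase.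

How far, then, does each single point stand from the barrier of the geometry's own level? Taking the levels in the same order, in electronic energy in the gas phase, the change from B3LYP-D3(BJ)/def2-SVP to B3LYP-D3(BJ)/def2-TZVP//B3LYP-D3(BJ)/def2-SVP lowers the barrier, counted from the reactant at its lowest located minimum, by 5.8 kcal/mol. For the second functional, in electronic energy in the gas phase, the change from B3LYP-D3(BJ)/def2-SVP to M06-2X/6-31G(d)//B3LYP-D3(BJ)/def2-SVP lowers the barrier, counted from the reactant at its lowest located minimum, by 3.2 kcal/mol. With its next basis set, in electronic energy in the gas phase, the change from B3LYP-D3(BJ)/def2-SVP to M06-2X/6-311+G(d,p)//B3LYP-D3(BJ)/def2-SVP lowers the barrier, counted from the reactant at its lowest located minimum, by 5.9 kcal/mol. With its third, in electronic energy in the gas phase, the change from B3LYP-D3(BJ)/def2-SVP to M06-2X/def2-TZVP//B3LYP-D3(BJ)/def2-SVP lowers the barrier, counted from the reactant at its lowest located minimum, by 4.5 kcal/mol. Finally, in electronic energy in the gas phase, the change from B3LYP-D3(BJ)/def2-SVP to ωB97X-D/6-311+G(d,p)//B3LYP-D3(BJ)/def2-SVP lowers the barrier, counted from the reactant at its lowest located minimum, by 4.1 kcal/mol.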